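Question: for the step `O=[C:4]=[CH:5][CH3:1]>>O=[CH:4][CH:5]=[CH2:1]`, which bonds change, and what correction and margin belong to its barrier?

The ring of atoms in which the bonds change has four members at the saddle point: C1, C5, C4 and H1.

In this step, as in every member of its class, a carbon-hydrogen bond forms, a carbon-hydrogen bond breaks, a carbon-carbon single bond becomes a double bond and a carbon-carbon double bond becomes a single bond; the members are steps that start from one molecule, all from a public data set and recomputed here.

The class takes in which changing bonds share an atom and leaves out all else in a structure; in size the members go up to 8 non-hydrogen atoms.

The reactant is methylketene: C4 carries the oxygen by a double bond and is joined by a second double bond to C5. C4 bears no hydrogen. C5 bears one hydrogen and the methyl carbon C1, and C1 bears H1 and two other hydrogens. C1, C5 and C4 make up a chain of three carbons with C5 in the middle, and H1 stands on the C1 end of it. The C1-H1 bond breaks and the C4-H1 bond forms, which carries H1 from one end of the chain to the other. C1-C5 rises to a double bond, and C5-C4 drops to a single bond. The product is acrolein, an aldehyde: new in it are the aldehyde hydrogen (the former H1) on C4 and the methylene end C1, which now bears two hydrogens.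

In this class one molecule passes through the saddle point; level, geometries and harmonic frequencies: B3LYP-D3(BJ)/def2-SVP, gas phase; both barriers count from the minimum at the reactant end of the path.

Zero-point energy is what a molecule's vibrations keep at absolute zero; a barrier takes in its change from starting point to saddle point.

This step's barrier goes from 73.0 kcal/mol in electronic energy to 69.7 kcal/mol with zero-point energy: by -3.3 kcal/mol.

Counted over 194 of the class's steps, the correction has a median of -4.1 kcal/mol; the middle four fifths reach from -4.6 kcal/mol to -3.4 kcal/mol; the step told here lies over that range.

The rule to carry over: electronic barrier less 4.1 kcal/mol gives the barrier with zero-point energy, within 0.7 kcal/mol for at least four in five counted steps.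

For this step the median correction gives 68.9 kcal/mol, the computed barrier 69.7 kcal/mol: a gap of 0.8 kcal/mol, outside the margin.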